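Five atoms make up the ring at the saddle point of `[CH2:3]=[S+:8][O-:1].C[C:4]#[C:5]C(F)(F)F>>C[C:4]1=[C:5](C(F)(F)F)[O:1][S:8][CH2:3]1`: C3, S8, O1, C5 and C4, the reacting atoms. The step drawn here, read from left to right, is a 1,3-dipolar cycloaddition of a sulfine (a thiocarbonyl oxide) to an alkyne. A sceptic starts with what the drawing alone can settle. Two bonds form, C3-C4 and O1-C5. C3-S8 drops to a single bond, and the triple bond C4-C5 becomes the double bond of the product ring. C4 carries the methyl group and C5 the trifluoromethyl group.

The drawing is silent on energy, and two things have to be known. How high is the barrier at the level where the structures were found? And how much of that number belongs to the level? The saddle point and the minima on both sides were optimised at B3LYP-D3(BJ)/def2-SVP in the gas phase, and every other level here is a single point on those geometries. Energies are given in electronic energy at B3LYP-D3(BJ)/def2-SVP in the gas phase, unless something else is named, and a barrier is counted from the separated molecules. For the step as drawn, the calculation finds a barrier of 13.4 kcal/mol in electronic energy above the separated molecules at B3LYP-D3(BJ)/def2-SVP in the gas phase. Beside it stands a -63.1 kcal/mol reaction energy in electronic energy between the separate, relaxed molecules of the two sides at B3LYP-D3(BJ)/def2-SVP in the gas phase.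

Now the other levels, one at a time. What does B3LYP/def2-SVP, with the same basis set and another functional, make of these structures? Its answer is a barrier of 20.0 kcal/mol in electronic energy above the separated molecules at B3LYP/def2-SVP//B3LYP-D3(BJ)/def2-SVP in the gas phase. With it comes a -56.9 kcal/mol reaction energy in electronic energy between the separate, relaxed molecules of the two sides at B3LYP/def2-SVP//B3LYP-D3(BJ)/def2-SVP in the gas phase. In electronic energy in the gas phase, the change from B3LYP-D3(BJ)/def2-SVP to B3LYP/def2-SVP//B3LYP-D3(BJ)/def2-SVP raises the barrier, counted from the separated molecules, by 6.7 kcal/mol.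

What happens when the basis set is exchanged as well, at B3LYP/6-31G(d)? The computed answer is a barrier of 19.8 kcal/mol in electronic energy above the separated molecules at B3LYP/6-31G(d)//B3LYP-D3(BJ)/def2-SVP in the gas phase. Next to it stands a -56.0 kcal/mol reaction energy in electronic energy between the separate, relaxed molecules of the two sides at B3LYP/6-31G(d)//B3LYP-D3(BJ)/def2-SVP in the gas phase. In electronic energy in the gas phase, the change from B3LYP-D3(BJ)/def2-SVP to B3LYP/6-31G(d)//B3LYP-D3(BJ)/def2-SVP raises the barrier, counted from the separated molecules, by 6.4 kcal/mol.

Suppose the functional of the geometry stays and only the basis set changes: what does B3LYP-D3(BJ)/def2-TZVP give? On those geometries the answer is a barrier of 20.9 kcal/mol in electronic energy above the separated molecules at B3LYP-D3(BJ)/def2-TZVP//B3LYP-D3(BJ)/def2-SVP in the gas phase. The two sides of the reaction are then linked by a -43.9 kcal/mol reaction energy in electronic energy between the separate, relaxed molecules of the two sides at B3LYP-D3(BJ)/def2-TZVP//B3LYP-D3(BJ)/def2-SVP in the gas phase. In electronic energy in the gas phase, the change from B3LYP-D3(BJ)/def2-SVP to B3LYP-D3(BJ)/def2-TZVP//B3LYP-D3(BJ)/def2-SVP raises the barrier, counted from the separated molecules, by 7.5 kcal/mol.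

One question remains: what does M06-2X/def2-TZVP, another functional on that same basis set, say? Here the calculation arrives at a barrier of 23.2 kcal/mol in electronic energy above the separated molecules at M06-2X/def2-TZVP//B3LYP-D3(BJ)/def2-SVP in the gas phase. Alongside comes a -50.9 kcal/mol reaction energy in electronic energy between the separate, relaxed molecules of the two sides at M06-2X/def2-TZVP//B3LYP-D3(BJ)/def2-SVP in the gas phase. In electronic energy in the gas phase, the change from B3LYP-D3(BJ)/def2-SVP to M06-2X/def2-TZVP//B3LYP-D3(BJ)/def2-SVP raises the barrier, counted from the separated molecules, by 9.8 kcal/mol.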